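`FC[C:5](CF)=[O+:4][O-:9].C1CC1C[OH:7]`

Two new bonds have to be made and one has to be broken: C5-O7 and O9-H7 form, and O7-H7 breaks. The step as drawn is `FC[C:5](CF)=[O+:4][O-:9].C1CC1C[OH:7]>>FC[C:5](CF)([O:4][OH:9])[O:7]CC1CC1`.

The step drawn here, read from left to right, is an addition of the O-H bond of a single water or alcohol molecule across a carbonyl oxide, computed in the gas phase.

Take the left side of the arrow. The carbonyl oxide `[O-:9][O+:4]=[C:5](CF)CF` has C5 at its centre, and each of the two arms on C5 is a fluoromethyl group. C5 is double-bonded to O4, which carries a positive formal charge, and O4 is joined to O9, which carries a negative one. O9 has no hydrogen yet. Its partner is the alcohol `[OH:7]CC1CC1`, where O7 holds H7 and sits on a methylene carbon, and that carbon sits on a three-membered carbon ring. None of the ring bonds has to change.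

On the right stands `[OH:9][O:4][C:5](CF)(CF)[O:7]CC1CC1`. C5 now has four neighbours in place of three: the two fluoromethyl arms, O4 and O7. C5-O4, drawn double on the left, drops to a single bond. H7 has moved from O7 to the far oxygen, O9, and O7 keeps its methylene carbon.

The setting, unless another is named: electronic energy, B3LYP-D3(BJ)/def2-SVP, the gas phase, with a barrier measured from the complex of the two partners. The bond orders are of Wiberg's kind, in the IAO basis.

Where on the path does the transition state lie? The transition state is reached at 39% of the stretch of the path in which the bonds change. In the calculation, the atoms to look at there are C5, O7, O9 and H7: the point at 39% of the stretch of the path in which the bonds change has an electronic energy at B3LYP-D3(BJ)/def2-SVP in the gas phase of 5.5 kcal/mol above the complex of the two partners, with 1.95 Å for C5-O7 (bond order 0.37), 1.49 Å for O9-H7 (0.26), 1.07 Å for O7-H7 (0.62). The climb to that point comes out as a 5.5 kcal/mol barrier at B3LYP-D3(BJ)/def2-SVP in the gas phase, in electronic energy, above the complex of the two partners. Beside it stands a 5.8 kcal/mol barrier at ωB97M-V/def2-TZVP//B3LYP-D3(BJ)/def2-SVP in the gas phase, in electronic energy, above the complex of the two partners.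

How far have the bond changes come at that point? Judged by how far the bond changes have come at the transition state, 27% on average (under 40% early, over 60% late), the transition state is early; the per cent of the stretch says where it lies on the way, which is another measure. Of C5-O7 and O7-H7, which has come further at the transition state? C5-O7 is further along than O7-H7 at the transition state. And do O9-H7 and O7-H7 change one after the other, or together? Along the path O9-H7 and O7-H7 change together. The path has a single stage.

Then look at H7 and C5 once more: the point at 95% of the stretch of the path in which the bonds change has an electronic energy at B3LYP-D3(BJ)/def2-SVP in the gas phase of 26.1 kcal/mol below the complex of the two partners, with 1.44 Å for C5-O7 (bond order 0.93), 0.98 Å for O9-H7 (0.79), 1.83 Å for O7-H7 (0.07).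

At 95% of that stretch the path is not yet at its end: the energy there lies 6.7 kcal/mol above the minimum at the product end of the path. The whole step comes out with a -32.8 kcal/mol reaction energy at B3LYP-D3(BJ)/def2-SVP in the gas phase, in electronic energy, between the minima at the two ends of the path.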